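The step `N/[N:6]=[N+:4](\[O-:5])[CH:9]=O>>N/[N:6]=[N:4]\[O:5][CH:9]=O` asks for one bond to be made, C9-O5, and one to be broken, C9-N4. What changes in this step is this: a carbon-oxygen bond forms and a carbon-nitrogen bond breaks; the class of this step holds steps that start from one molecule, taken from a public data set and computed anew, that share one pattern of such changes with it. In the steps of one class the same bonds change and the same ones share an atom; the members have at most 10 non-hydrogen atoms.

What does the reactant hold at these atoms? N4 stands at the centre of the molecule: it has three neighbours, N6 through a double bond, O5 and C9 each through a single bond, and it carries a formal positive charge. O5 is bonded to N4 alone and carries a formal negative charge. C9 is the carbon of a formyl group, with one hydrogen and a doubly bonded oxygen beside its link to N4. N6 bears an amino group besides its bond to N4.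

How do the two changing bonds relate to each other? Each has C9 at one end, and the atoms at their other ends, O5 and N4, are bonded to each other in the reactant. At the saddle point C9, O5 and N4 form a three-membered ring, and N6 lies outside it.

What is new in the product? The formyl carbon C9 now sits on O5, and O5 links it to N4. N4 and O5 each have two neighbours, and neither atom bears a formal charge.

In this class one molecule passes through the saddle point; level, geometries and harmonic frequencies: B3LYP-D3(BJ)/def2-SVP, gas phase; both barriers count from the minimum at the reactant end of the path. At absolute zero the vibrations still hold energy, the zero-point energy; its change up to the saddle point corrects the electronic barrier. For this step the calculation gives 30.6 kcal/mol in electronic energy and 29.7 kcal/mol with zero-point energy: its correction is -0.9 kcal/mol. -2.1 kcal/mol is the median correction over 137 of the class's steps, and -2.7 kcal/mol to -0.9 kcal/mol holds four in five of them; the step told here lies at the upper end of that range. The rule to carry over: electronic barrier less 2.1 kcal/mol gives the barrier with zero-point energy, within 1.2 kcal/mol for at least four in five counted steps. 30.6 kcal/mol less 2.1 kcal/mol leaves 28.5 kcal/mol; computed: 29.7 kcal/mol; the gap, 1.2 kcal/mol, lies inside the margin.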